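`Fc1ccccc1[C:2]#[N+:7][S-:6].c1coc([C:5]#[CH:1])n1>>Fc1ccccc1-[c:2]1[n:7][s:6][c:5](-c2ncco2)[cH:1]1`

`Fc1ccccc1[C:2]#[N+:7][S-:6].CO[C:5]#[CH:1]>>CO[c:5]1[s:6][n:7][c:2](-c2ccccc2F)[cH:1]1`

Each of the two reactions drawn here, read from left to right, is a 1,3-dipolar cycloaddition of a nitrile sulfide to an alkyne.

Same in the oxazol-2-yl member and the methoxy member: the nitrile sulfide and the kind of alkyne it meets. In the nitrile sulfide, C2 carries a phenyl ring with a fluorine ortho to the attachment point. C2 is triple-bonded to N7, which has the formal positive charge, and N7 is bonded to S6, which has the formal negative charge. The alkyne is terminal in both: C1 carries a hydrogen and is triple-bonded to C5.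

Two bonds form in both reactions, C2-C1 and S6-C5, and none is drawn as breaking. C2-N7 and C1-C5 are drawn triple on the left; on the right they are bonds of the new ring, no longer triple.

The one group that differs sits on C5, directly on an atom that takes on a new bond. In the oxazol-2-yl member, C5 is bonded to the carbon between the oxygen and the nitrogen of a five-membered oxazole ring. In the methoxy member, C5 is bonded to the oxygen of a methoxy group.

Each product is an isothiazole, a five-membered ring running C2, N7, S6, C5, C1. C2 keeps the fluorophenyl ring, C1 keeps its hydrogen, and C5 keeps its group, so that group ends up beside the ring sulfur S6.

At 1.0 kcal/mol or less a gap counts as too close to call; a barrier means, for both members, the height above the separated molecules; every barrier below is computed at B3LYP-D3(BJ)/def2-SVP in the gas phase; the geometries come from B3LYP-D3(BJ)/def2-SVP for both kinds of energy, the harmonic frequencies from the same level; to get the zero-point-corrected energy, the harmonic vibrations' zero-point energy is added to the electronic energy.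

In electronic energy the barrier is 4.6 kcal/mol for the oxazol-2-yl member and 8.1 kcal/mol for the methoxy member; the gap is 3.5 kcal/mol, and the lower barrier is the oxazol-2-yl member's.

The barriers in the zero-point-corrected energy are 5.0 kcal/mol for the oxazol-2-yl member and 8.4 kcal/mol for the methoxy member: the oxazol-2-yl member has the lower barrier, by 3.4 kcal/mol.

From electronic energy to the zero-point-corrected energy the oxazol-2-yl member's barrier moves by +0.4 kcal/mol and the methoxy member's by +0.3 kcal/mol; the methoxy member's barrier less the oxazol-2-yl member's makes a gap of +3.5 kcal/mol before the change and of +3.4 kcal/mol after, a move of 0.1 kcal/mol.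

Among 312 counted pairs that 247 reactions of the class form, the same change of the kind of energy moves a barrier by 0.4 kcal/mol in the median and a pair's gap by 0.1 kcal/mol, sizes without sign; eight of ten gaps move by 0.3 kcal/mol or less; 99 of the pairs have a gap that is called in electronic energy: in the zero-point-corrected energy the order is kept in 96 of these, turned round in none and too close to call in 3; this pair is one of those counted.

If a further pair of this class is in question, take the gap in electronic energy as the estimate of the gap in the zero-point-corrected energy, usually to within 0.3 kcal/mol; a single barrier is another matter: its median move, 0.4 kcal/mol, is at least twice the gap's, 0.1 kcal/mol; what is counted is what the change of the kind of energy does to a pair's gap, not the error of the harmonic treatment.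

The gap of this pair moves by 0.1 kcal/mol, which lies within the 0.3 kcal/mol that covers eight cases of ten; and the order stands: the lower barrier is the oxazol-2-yl member's in electronic energy and in the zero-point-corrected energy.

How often such an estimate holds was counted on some computed cases of the class; for further cases it may hold less often.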